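Question: how high is the barrier of the step `Cl[C:7]#[N+:1][O-:8].O=S(=O)(c1ccc(Cl)cc1)[C:2]#[N:3]>>O=S(=O)(c1ccc(Cl)cc1)[c:2]1[o:8][n:1][c:7](Cl)[n:3]1`, and on what does that figure depend?

Two bonds form, C7-N3 and O8-C2. Nothing is broken outright: C7-N1 and N3-C2, both triple as drawn, remain as bonds within the new ring. C7 carries the chlorine and is joined to N1, which bears O8. C2 carries the sulfonyl group and is joined to N3. Closing the two new bonds gives a five-membered ring that runs C2, O8, N1, C7, N3. The step drawn here, read from left to right, is a 1,3-dipolar cycloaddition of a nitrile oxide to a cyano group.

Three questions are open. From which starting point is the barrier counted? What happens to the figure on the same geometries at other levels? What does a continuum solvent do to it?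

One convention comes ahead of any figure: the setting, unless another is named: electronic energy, ωB97M-V/def2-TZVP//B3LYP-D3(BJ)/def2-SVP, the gas phase, with a barrier measured from the separated molecules. Counted in this way, the step has a barrier that comes to 7.4 kcal/mol above the separated molecules, in electronic energy at ωB97M-V/def2-TZVP//B3LYP-D3(BJ)/def2-SVP in the gas phase.

The two molecules also form a complex at the reactant end of the path, and this minimum is a starting point of its own. From there the step has a barrier that comes to 13.5 kcal/mol above the complex of the two partners, in electronic energy at ωB97M-V/def2-TZVP//B3LYP-D3(BJ)/def2-SVP in the gas phase. How far apart do the two zeros lie at the level of the geometries? Counted from the complex of the two partners the barrier in electronic energy at B3LYP-D3(BJ)/def2-SVP in the gas phase is 7.5 kcal/mol higher than counted from the separated molecules. The depth of the complex is no sharp number here: in a double-zeta basis close partners borrow each other's basis functions, and that lowers both the complex and the transition state by a few kcal/mol against the separated molecules.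

Now the geometries stay and the level changes. The barrier in electronic energy above the separated molecules in the gas phase, always with the saddle point and the minima on both sides as optimised at B3LYP-D3(BJ)/def2-SVP, comes to 3.3 kcal/mol at B3LYP-D3(BJ)/def2-SVP, 6.3 kcal/mol at B3LYP-D3(BJ)/def2-TZVP, 3.9 kcal/mol at PBE0-D3(BJ)/def2-SVP, 6.3 kcal/mol at PBE0-D3(BJ)/def2-TZVP and 7.4 kcal/mol at ωB97M-V/def2-TZVP.

Each comparison can also be made against the level of the geometries. For the first functional with its own triple-zeta basis, from B3LYP-D3(BJ)/def2-SVP to B3LYP-D3(BJ)/def2-TZVP//B3LYP-D3(BJ)/def2-SVP the barrier, counted from the separated molecules, rises by 3.0 kcal/mol; both barriers are in electronic energy in the gas phase. The second functional comes next, from B3LYP-D3(BJ)/def2-SVP to PBE0-D3(BJ)/def2-SVP//B3LYP-D3(BJ)/def2-SVP the barrier, counted from the separated molecules, moves by 0.6 kcal/mol: the two values count as about the same; both barriers are in electronic energy in the gas phase. With the triple-zeta basis added to it, from B3LYP-D3(BJ)/def2-SVP to PBE0-D3(BJ)/def2-TZVP//B3LYP-D3(BJ)/def2-SVP the barrier, counted from the separated molecules, rises by 3.0 kcal/mol; both barriers are in electronic energy in the gas phase.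

Last come the continuum media, two models for each of two solvents. The barrier, counted from the separated molecules, rises by 2.8 kcal/mol on the way from the gas phase into a conductor-like polarizable continuum model of acetonitrile, at B3LYP-D3(BJ)/def2-SVP, in electronic energy. The second model of that solvent gives a further figure: the barrier, counted from the separated molecules, rises by 1.6 kcal/mol on the way from the gas phase into the SMD (solvation model based on density) continuum model of acetonitrile, at B3LYP-D3(BJ)/def2-SVP, in electronic energy. In the other solvent, the barrier, counted from the separated molecules, rises by 1.5 kcal/mol on the way from the gas phase into a conductor-like polarizable continuum model of toluene, at B3LYP-D3(BJ)/def2-SVP, in electronic energy. Its second model completes the set: the barrier, counted from the separated molecules, moves by 0.9 kcal/mol on the way from the gas phase into the SMD (solvation model based on density) continuum model of toluene, at B3LYP-D3(BJ)/def2-SVP, in electronic energy: the two values count as about the same.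

Where does the step lead? The path ends at the ring `O=S(=O)(c1ccc(Cl)cc1)c1nc(Cl)no1`. The step shows a -64.0 kcal/mol reaction energy between the minima at the two ends of the path, in electronic energy at ωB97M-V/def2-TZVP//B3LYP-D3(BJ)/def2-SVP in the gas phase. The path shows a -57.7 kcal/mol reaction energy between the minima at the two ends of the path, in electronic energy at B3LYP-D3(BJ)/def2-SVP in the gas phase.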